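`c1ccc([C:4]2=[N:6][C@H:5](c3ccccn3)[CH2:9]2)cc1`

Start with the bonds that have to be made and broken among C4, C5, N6 and C9, and read them off the reaction as drawn: `c1ccc([C:4]2=[N:6][C@H:5](c3ccccn3)[CH2:9]2)cc1>>c1ccc([C:4](/[N:6]=[CH:5]\c2ccccn2)=[CH2:9])cc1`. The step drawn here, read from left to right, is a four-electron ring opening of a 1-azetine.

What do you see in the reactant? It is an azetine, a four-membered ring of C4, N6, C5 and C9, with a double bond between C4 and N6. Now go round the ring and ask what each atom bears. C4 carries a phenyl ring and no hydrogen. N6 carries nothing beyond its two ring bonds. C5 carries one hydrogen and a pyridine ring, attached through the ring carbon next to the pyridine nitrogen, and C5 is the one stereocentre of the molecule. And C9? It is a methylene group, with two hydrogens and no other substituent, lying between C4 and C5.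

Which bond has to go? C9-C5 breaks, and that is the one connection between atoms that is lost; no new connection appears anywhere. What becomes of the other three ring bonds? C9-C4 rises to a double bond. N6-C5 rises to a double bond. C4-N6 drops to a single bond. The phenyl and pyridine rings take no part in these changes as drawn.

What is new in the product? It is an open chain with a terminal methylene double bond at C4 and a carbon-nitrogen double bond at C5, the two linked through N6, and C5 is a stereocentre no longer.

Electronic energies in the gas phase, barriers from the reactant at its lowest located minimum; both levels on geometries from B3LYP-D3(BJ)/def2-SVP. Between B3LYP-D3(BJ)/def2-SVP and B3LYP-D3(BJ)/def2-TZVP this step's barrier moves by -1.2 kcal/mol: from 34.7 kcal/mol to 33.5 kcal/mol. That move has a median of -1.3 kcal/mol in its class (328 steps computed alike) and runs from -1.7 kcal/mol to -0.7 kcal/mol in eight of ten: this step lies inside that span. What to allow for on a next step of this class computed alike: 0.6 kcal/mol around the barrier at B3LYP-D3(BJ)/def2-SVP with the class's median added, as in eight of ten or more of these steps. On this step itself 34.7 kcal/mol with the median added gives 33.4 kcal/mol, 0.1 kcal/mol from the 33.5 kcal/mol at B3LYP-D3(BJ)/def2-TZVP: within that allowance.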